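A: The step as drawn is `C[C@@H:8]([O:4]N)[CH:2](O)[OH:6]>>C[C@H:8]([OH:6])[C@H:2](O)[O:4]N`. At first sight the forecaster thought that O4 and O6 were trading carbons in one event. C8-O4 breaks and C2-O6 breaks, while C2-O4 forms and C8-O6 forms. The forecaster pictured both oxygens bridging the two carbons at once, in a ring of four atoms.

B: What would a ring like that cost?

A: The forecaster judged the exchange to be costly because the lone pairs of both oxygens would point into the same small ring. It reasoned that the second hydroxyl on C2 should lower the cost somewhat.

B: And where on the path would the saddle point sit?

A: The forecaster argued that the bonds broken and formed were of the same type. It expected reactant and product to lie close in energy, so the transition state should sit midway.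

B: What about the two bonds at C8?

A: The forecaster thought the aminooxy oxygen would leave somewhat more easily than the hydroxyl oxygen. It expected C8-O4 to be slightly more stretched than C8-O6. Two oxygens of similar size should keep the ring close to symmetric.

B: Start at the two ends of the path, then.

A: The optimised reactant has C2-O6 at 1.40 Å at the reactant end of the path and C8-O4 at 1.42 Å. The optimised product has C2-O4 at 1.42 Å at the product end of the path and C8-O6 at 1.41 Å.

B: And at the saddle point, around C8?

A: The new bond to that carbon stands with C8-O6 at 1.92 Å at the transition state. The forecast of 1.97 Å for C8-O6 was 0.05 Å too long, which counts as a hit. The bond to the aminooxy oxygen stands with C8-O4 at 2.01 Å. The forecast of 2.02 Å for C8-O4 was 0.01 Å too long, which counts as a hit.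

B: The other carbon?

A: At C2 the computed ring has C2-O6 at 1.97 Å and C2-O4 at 2.08 Å. The saddle point carries a single imaginary frequency of 788i cm-1, and C8-O6 makes up 30% of the stretching of the four forming and breaking bonds in the imaginary mode.

B: What of the bonding inside that ring?

A: Here bond orders are Wiberg bond orders in the IAO basis and charges are IAO charges, at B3LYP-D3(BJ)/def2-SVP. The bond order of C2-O4 at the transition state, 0.25, is smaller than that of C8-O6, 0.40, and the bond order of C2-O6 at the transition state, 0.34, and that of C8-O4, 0.33, are about the same. C2-O6 stands at 67% of its change in bond order at the transition state, and C2-O4 stands at 25% of its change in bond order. The four forming and breaking bonds have made 50% of their change in bond order on average. The blind forecast that the transition state would be central holds: the transition state is central.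

B: Which bonds move first?

A: Along the path C2-O6 and C8-O4 change together, and along the path C2-O6 changes before C2-O4. The saddle point has a synchronicity of 0.77 at the transition state.

B: How do the two oxygens fare in charge?

A: The calculation sets O6 with a charge of -0.54 e at the reactant end of the path beside O6 with a charge of -0.66 e at the transition state. For the aminooxy oxygen it sets O4 with a charge of -0.33 e at the reactant end of the path beside O4 with a charge of -0.51 e at the transition state.

B: That leaves the energies. How high is the climb?

A: For what comes now, unless something else is named, an energy here is an electronic energy at M06-2X/def2-TZVP on geometries from B3LYP-D3(BJ)/def2-SVP in the gas phase, and a barrier is counted from the minimum at the reactant end of the path. The step comes with a reaction energy of 0.5 kcal/mol in electronic energy between the minima at the two ends of the path at M06-2X/def2-TZVP//B3LYP-D3(BJ)/def2-SVP in the gas phase. For the climb, the barrier in electronic energy above the minimum at the reactant end of the path in the gas phase, always with the saddle point and the minima on both sides as optimised at B3LYP-D3(BJ)/def2-SVP, comes to 80.7 kcal/mol at B3LYP-D3(BJ)/def2-SVP, 84.7 kcal/mol at ωB97M-V/def2-TZVP and 90.4 kcal/mol at M06-2X/def2-TZVP. The blind forecast of 49.0 kcal/mol for the barrier in electronic energy above the minimum at the reactant end of the path at M06-2X/def2-TZVP//B3LYP-D3(BJ)/def2-SVP in the gas phase was 41.4 kcal/mol too low.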